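Trace the reaction `C/[N:2]=[N+:5](\[N-:9]C)[CH3:8]>>C/[N:2]=[N:5]\[N:9](C)[CH3:8]` along its path from the reactant end to the product end.

The bond C8-N9 has to form and the bond C8-N5 has to break. In the reactant, drawn as `C/[N:2]=[N+:5](\[N-:9]C)[CH3:8]`, the methyl carbon C8 is bonded to N5, which carries the positive formal charge, while N9 carries the negative formal charge and one methyl group. In the product, drawn as `C/[N:2]=[N:5]\[N:9](C)[CH3:8]`, C8 is bonded to N9, which now bears two methyl groups, and neither N5 nor N9 carries a formal charge. The reactant's N5 is bonded to three atoms, N2, N9 and C8; the product's N5 is bonded to two, N2 and N9. The three nitrogens N2, N5 and N9 form a chain in both drawings, with N5 in the middle, and N2 bears a methyl group of its own in both. Both drawings have a double bond at N5-N2 and a single bond at N9-N5. Both sides hold the same atoms, and the connection that differs is that of C8. C8 is the atom shared by the two bonds that form and break, so its distances to N5 and N9 are the ones to follow.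

By bond order is meant the Wiberg bond order in the IAO basis, by charge the IAO charge. The level is B3LYP-D3(BJ)/def2-SVP in the gas phase and the energies are given in electronic energy, unless something else is named; a barrier is counted from the minimum at the reactant end of the path.

Take C8 and its two partners, N5 and N9: 3% into the stretch of the path in which the bonds change, the electronic energy at B3LYP-D3(BJ)/def2-SVP in the gas phase stands at 48.6 kcal/mol above the minimum at the reactant end of the path; C8-N9 is 2.21 Å long (bond order 0.07), C8-N5 is 1.63 Å long (0.86).

Where does the transition state lie? The transition state lies at 39% of the stretch of the path in which the bonds change. At the transition state, C8, N5 and N9 form a ring of three atoms, and N5-N2, a bond that changes, lies outside it.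

How high does the transition state stand? The calculation gives a barrier of 71.7 kcal/mol in electronic energy above the minimum at the reactant end of the path at B3LYP-D3(BJ)/def2-SVP in the gas phase. Beside it stands a barrier of 68.9 kcal/mol in electronic energy above the minimum at the reactant end of the path at ωB97M-V/def2-TZVP//B3LYP-D3(BJ)/def2-SVP in the gas phase.

How far have C8-N9 and C8-N5 changed at the transition state? The two forming and breaking bonds have made 44% of their change in bond order at the transition state, on average: by that measure (under 40% early, over 60% late) it is central; where it lies on the way, in per cent of the stretch, is another measure. The path has a single stage.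

Then C8 once more, with N5 and N9: 75% into the stretch of the path in which the bonds change, the electronic energy at B3LYP-D3(BJ)/def2-SVP in the gas phase stands at 46.3 kcal/mol above the minimum at the reactant end of the path; C8-N9 is 1.83 Å long (bond order 0.83), C8-N5 is 2.06 Å long (0.09). The point at 75% of that stretch is not the path's end: its energy stands 48.4 kcal/mol above the minimum at the product end of the path. The whole step has a -2.1 kcal/mol reaction energy in electronic energy between the minima at the two ends of the path at B3LYP-D3(BJ)/def2-SVP in the gas phase.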